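In `CC(=O)OCc1ccc([N+:1]#[C-:10])cc1.Cl[c:5]1[n:8][n:4][c:6](Cl)[n:3][n:7]1>>CC(=O)OCc1ccc([N:1]=[C:10]2[C@:5]3(Cl)[N:8]=[N:4][C@@:6]2(Cl)[N:3]=[N:7]3)cc1`, two bonds have to be made, C10-C5 and C10-C6, and none is drawn as broken. Both new bonds end on the same atom, C10, the terminal carbon of the isocyanide. They reach C5 and C6, the two ring carbons that carry chlorine, which are linked through N8 and N4 on one side and through N7 and N3 on the other.

The step drawn here, read from left to right, is a [4+1] cycloaddition of an isocyanide to a 1,2,4,5-tetrazine.

What else changes in the drawing? N7-N3 and N4-N8 rise to a double bond. C5-N7, C5-N8, N3-C6 and C6-N4 drop to a single bond. C10-N1 is drawn triple on the left and double on the right. C5 and C6 keep their chlorines, and the ester group at the other end of the molecule is drawn alike on both sides.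

How high is the saddle point between these two ends? The saddle point and the minima on both sides were optimised at B3LYP-D3(BJ)/def2-SVP, and every other level here is a single-point energy on those structures. Unless something else is named, barriers are counted from the separated molecules and given in electronic energy, in the gas phase, at B3LYP-D3(BJ)/def2-SVP. The step has to pass a 9.6 kcal/mol barrier above the separated molecules, in electronic energy at B3LYP-D3(BJ)/def2-SVP in the gas phase.

What do the other levels give for this saddle point? Two of them keep the basis set of the optimisation. The first of the two yields a 15.4 kcal/mol barrier above the separated molecules, in electronic energy at B3LYP/def2-SVP//B3LYP-D3(BJ)/def2-SVP in the gas phase. The second yields a 4.2 kcal/mol barrier above the separated molecules, in electronic energy at PBE0-D3(BJ)/def2-SVP//B3LYP-D3(BJ)/def2-SVP in the gas phase. Two further levels differ in basis set as well. One of these gives a 9.9 kcal/mol barrier above the separated molecules, in electronic energy at M06-2X/6-31G(d)//B3LYP-D3(BJ)/def2-SVP in the gas phase. The other gives a 12.4 kcal/mol barrier above the separated molecules, in electronic energy at ωB97X-D/6-311+G(d,p)//B3LYP-D3(BJ)/def2-SVP in the gas phase.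

Where does the bridged product lie against its two reactants? The level of the optimisation has a -5.4 kcal/mol reaction energy between the separate, relaxed molecules of the two sides, in electronic energy at B3LYP-D3(BJ)/def2-SVP in the gas phase. In the same order as the barriers, the calculation next has a 2.4 kcal/mol reaction energy between the separate, relaxed molecules of the two sides, in electronic energy at B3LYP/def2-SVP//B3LYP-D3(BJ)/def2-SVP in the gas phase. After that comes a -14.7 kcal/mol reaction energy between the separate, relaxed molecules of the two sides, in electronic energy at PBE0-D3(BJ)/def2-SVP//B3LYP-D3(BJ)/def2-SVP in the gas phase. Then stands a -7.2 kcal/mol reaction energy between the separate, relaxed molecules of the two sides, in electronic energy at M06-2X/6-31G(d)//B3LYP-D3(BJ)/def2-SVP in the gas phase. The series closes with a -7.7 kcal/mol reaction energy between the separate, relaxed molecules of the two sides, in electronic energy at ωB97X-D/6-311+G(d,p)//B3LYP-D3(BJ)/def2-SVP in the gas phase.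

How far, and which way, does each barrier stand from the one at the level of the optimisation? The levels come once again in the same order. Going from B3LYP-D3(BJ)/def2-SVP to B3LYP/def2-SVP//B3LYP-D3(BJ)/def2-SVP, in electronic energy in the gas phase, raises the barrier, counted from the separated molecules, by 5.8 kcal/mol. Going from B3LYP-D3(BJ)/def2-SVP to PBE0-D3(BJ)/def2-SVP//B3LYP-D3(BJ)/def2-SVP, in electronic energy in the gas phase, lowers the barrier, counted from the separated molecules, by 5.4 kcal/mol. Going from B3LYP-D3(BJ)/def2-SVP to M06-2X/6-31G(d)//B3LYP-D3(BJ)/def2-SVP, in electronic energy in the gas phase, moves the barrier, counted from the separated molecules, by 0.3 kcal/mol: the two values count as about the same. Going from B3LYP-D3(BJ)/def2-SVP to ωB97X-D/6-311+G(d,p)//B3LYP-D3(BJ)/def2-SVP, in electronic energy in the gas phase, raises the barrier, counted from the separated molecules, by 2.8 kcal/mol.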